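I start at the reactant end of the path, with both partners as drawn: `[BH3-][NH3+]` and `O=CCc1ccccc1F`. With atom labels the whole step is `[BH3-:4][NH3+:5].Fc1ccccc1C[CH:7]=[O:9]>>[BH2:4][NH2:5].Fc1ccccc1C[CH2:7][OH:9]`.

The step drawn here, read from left to right, is a transfer of two hydrogens from an amine borane to a carbonyl group.

Take the left partner. Boron and nitrogen are joined, boron carries a formal minus charge and nitrogen a formal plus, and each holds three hydrogens. Two of those six hydrogens matter here: H4 on B4 and H5 on N5. Now the right partner. C7 carries a double bond to O9 and one hydrogen, and it hangs from a methylene group on a benzene ring. That ring has a fluorine on the neighbouring ring carbon.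

Comparing the two sides of the arrow, H4 ends up on C7 and the former H5 on O9. Two bonds must form, H5-O9 and H4-C7, and two must break, H5-N5 and B4-H4. C7-O9 drops to a single bond. The left partner becomes `BN`, and the carbonyl partner becomes `OCCc1ccccc1F`.

That leaves the questions anyone planning this step puts to the calculation. How high is the climb? Where on the path does the transition state lie? How many stages does the path have? And how do the two bonds at each moving hydrogen stand against each other at the transition state?

For the numbers that come next, the level is B3LYP-D3(BJ)/def2-SVP in the gas phase and the energies are given in electronic energy, unless something else is named; a barrier is counted from the complex of the two partners. Charges are IAO charges and bond orders are Wiberg bond orders in the IAO basis.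

The thing to look at is where H4 and H5 stand between their old and new partners. At 1% of the stretch of the path in which the bonds change the electronic energy at B3LYP-D3(BJ)/def2-SVP in the gas phase is 4.5 kcal/mol above the complex of the two partners, with H5-O9 at 1.78 Å (bond order 0.07), H4-C7 at 2.13 Å (0.05), H5-N5 at 1.04 Å (0.83), B4-H4 at 1.23 Å (0.91).

Next comes the height of the climb. In the calculation it comes out as a 10.1 kcal/mol barrier in electronic energy above the complex of the two partners at B3LYP-D3(BJ)/def2-SVP in the gas phase. Beside it stands a 13.3 kcal/mol barrier in electronic energy above the complex of the two partners at ωB97M-V/def2-TZVP//B3LYP-D3(BJ)/def2-SVP in the gas phase.

Where does that summit lie? The transition state comes at 47% of the stretch of the path in which the bonds change, and judged by how far the bond changes have come, the transition state is early.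

How many stages are there? Here the path has a single stage.

Now the two hydrogens, one at a time. For the hydrogen that leaves N5, H5-O9 and H5-N5 are about equally far along at the transition state. For the hydrogen that leaves B4, B4-H4 and H4-C7 are about equally far along at the transition state.

And where on the stretch does each of the four bonds reach the midpoint of its change? For H5, H5-O9 is half changed at 52% of the stretch of the path in which the bonds change and H5-N5 is half changed at 53% of that stretch. For H4, H4-C7 is half changed at 49% of that stretch and B4-H4 is half changed at 48% of that stretch.

The next place to look lies beyond the transition state, at the same four bonds: the two new ones and the two old ones.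

At 76% of the stretch of the path in which the bonds change the electronic energy at B3LYP-D3(BJ)/def2-SVP in the gas phase is 7.1 kcal/mol below the complex of the two partners, with H5-O9 at 0.98 Å (bond order 0.75), H4-C7 at 1.12 Å (0.83), H5-N5 at 1.69 Å (0.13), B4-H4 at 1.73 Å (0.12).

The point at 76% of that stretch is not the path's end: its energy stands 11.0 kcal/mol above the minimum at the product end of the path.

The calculation finds a reaction energy of -18.1 kcal/mol in electronic energy between the minima at the two ends of the path at B3LYP-D3(BJ)/def2-SVP in the gas phase.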